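`CC/[N:6]=[C:7](C)/[CH:3]=[C:4](/C)[O:5][C:1](C)=O>>CC[N:6](/[C:7](C)=[CH:3]\[C:4](C)=[O:5])[C:1](C)=O`

`C[C:1](=O)[O:5]/[C:4](C)=[CH:3]\[C:7](C)=[N:6]\c1ccco1>>C[C:1](=O)[N:6](c1ccco1)/[C:7](C)=[CH:3]\[C:4](C)=[O:5]`

The two reactions drawn here belong to one class: read from left to right, each is a 1,5-shift of an acyl group from oxygen to nitrogen.

Both reactions share one backbone: a chain of five atoms, N6, C7, C3, C4 and O5, with a methyl group on C7, a methyl group on C4 and a single hydrogen on C3. In each reactant, N6 is joined to C7 by a double bond, C3 is joined to C4 by a double bond, and O5 bears an acetyl group through its carbonyl carbon, C1. Each reactant is an imine at one end of the chain and an enol acetate at the other. The bond changes are the same in the ethyl member and the 2-furyl member. The N6-C1 bond forms and the O5-C1 bond breaks. Along the chain, C7-C3 rises to a double bond and N6-C7 drops to a single bond; C4-O5 rises to a double bond and C3-C4 drops to a single bond. The one group that differs stands directly on N6, an atom that gains a bond in the reaction. In the ethyl member it is an ethyl group. In the 2-furyl member it is a furan ring, joined through the ring carbon next to the ring oxygen. Each product is an isomer of its reactant: an amide at N6, which bears the acetyl group, the varied group and C7, and a ketone at C4, with O5 as its carbonyl oxygen.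

Electronic energy and the gas phase apply to every barrier here; no lower barrier is named where the two lie within 1.0 kcal/mol; for either member a barrier is the height above the reactant at its lowest located minimum; the energies at both levels rest on the geometries optimised at B3LYP-D3(BJ)/def2-SVP.

At B3LYP-D3(BJ)/def2-SVP, the ethyl member has a barrier of 5.4 kcal/mol and the 2-furyl member one of 10.4 kcal/mol; the ethyl member's is the lower by 5.0 kcal/mol.

The barriers at ωB97M-V/def2-TZVP are 7.9 kcal/mol for the ethyl member and 9.4 kcal/mol for the 2-furyl member: the ethyl member has the lower barrier, by 1.5 kcal/mol.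

The ethyl member's barrier moves by +2.5 kcal/mol from B3LYP-D3(BJ)/def2-SVP to ωB97M-V/def2-TZVP, the 2-furyl member's by -1.0 kcal/mol; taken as the 2-furyl member's barrier less the ethyl member's, the gap is +5.0 kcal/mol at B3LYP-D3(BJ)/def2-SVP and +1.5 kcal/mol at ωB97M-V/def2-TZVP, a move of 3.5 kcal/mol.

Among 151 counted pairs that 137 reactions of the class form, by size, the median move is 2.8 kcal/mol for a barrier and 0.5 kcal/mol for a gap, and eight gaps of ten move by 1.2 kcal/mol or less; where the gap is called at B3LYP-D3(BJ)/def2-SVP, in 92 pairs, the order holds at ωB97M-V/def2-TZVP in 84, turns in none and is too close to call in 8; the class's count takes in this pair too.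

For a further pair of this class, the estimate of the gap at ωB97M-V/def2-TZVP is the gap at B3LYP-D3(BJ)/def2-SVP, to within 1.2 kcal/mol in eight cases of ten; a single barrier is another matter: its median move, 2.8 kcal/mol, is at least twice the gap's, 0.5 kcal/mol; none of these numbers says how accurate either level is.

Here the gap moves by 3.5 kcal/mol, which is beyond the allowance of 1.2 kcal/mol; and the order stands: the lower barrier is the ethyl member's at B3LYP-D3(BJ)/def2-SVP and at ωB97M-V/def2-TZVP.

How often such an estimate holds was counted on some computed cases of the class; for further cases it may hold less often.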